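Two bonds have to be made in `CO[c:6]1[cH:7][cH:4]c(=O)o[cH:8]1.C[C:3]#[C:5]Br>>CO[C:6]1=[CH:7][C@H:4]2C(=O)O[C@@H:8]1[C:3](C)=[C:5]2Br`: C4-C5 and C8-C3. Nothing on the drawing has to break outright. The rest of the work is a reshuffling of bonds that stay in place: C4-C7 drops to a single bond, C6-C8 drops to a single bond, C7-C6 rises to a double bond, and C5-C3 drops to a double bond. The bromine stays on C5 and the methyl group on C3, the methoxy group stays on C6, and the ring oxygen stays on C8.

The step drawn here, read from left to right, is a Diels-Alder reaction of a 2-pyrone with an alkyne.

As someone planning this reaction, I want to know how high the climb is. And when a colleague quotes me "the barrier", which number is meant? How far does it move with the kind of energy, with the method, and with the solvent?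

Barriers are counted from the separated molecules; unless something else is named they are given in electronic energy, in the gas phase, at ωB97M-V/def2-TZVP//B3LYP-D3(BJ)/def2-SVP. The calculation starts with a barrier in electronic energy above the separated molecules at ωB97M-V/def2-TZVP//B3LYP-D3(BJ)/def2-SVP in the gas phase that comes to 23.1 kcal/mol. Zero-point energy comes next, and the saddle point now carries a barrier in electronic energy with zero-point energy above the separated molecules at ωB97M-V/def2-TZVP//B3LYP-D3(BJ)/def2-SVP in the gas phase that comes to 23.9 kcal/mol. As enthalpy, the same saddle point shows a barrier in enthalpy above the separated molecules at ωB97M-V/def2-TZVP//B3LYP-D3(BJ)/def2-SVP in the gas phase that comes to 23.5 kcal/mol.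

The free energy of activation is the difference in Gibbs free energy between the saddle point and the separated starting molecules, the quantity that goes with the rate of the step.

On the harmonic treatment, the step carries a barrier in free energy (harmonic, 1 atm) above the separated molecules at ωB97M-V/def2-TZVP//B3LYP-D3(BJ)/def2-SVP in the gas phase that comes to 35.7 kcal/mol. Changing only the standard state gives a barrier in free energy (harmonic, 1 M) above the separated molecules at ωB97M-V/def2-TZVP//B3LYP-D3(BJ)/def2-SVP in the gas phase that comes to 33.8 kcal/mol. The low-mode treatment brings a barrier in free energy (low modes after Grimme, 1 atm) above the separated molecules at ωB97M-V/def2-TZVP//B3LYP-D3(BJ)/def2-SVP in the gas phase that comes to 36.4 kcal/mol, and the same treatment at the other standard state brings a barrier in free energy (low modes after Grimme, 1 M) above the separated molecules at ωB97M-V/def2-TZVP//B3LYP-D3(BJ)/def2-SVP in the gas phase that comes to 34.6 kcal/mol.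

Now the method. Keeping the structures of the saddle point and of the minima on both sides as B3LYP-D3(BJ)/def2-SVP gave them, the barrier in electronic energy above the separated molecules in the gas phase is 18.3 kcal/mol at B3LYP-D3(BJ)/def2-SVP, 20.9 kcal/mol at B3LYP-D3(BJ)/def2-TZVP, 24.2 kcal/mol at M06-2X/def2-TZVP, 25.9 kcal/mol at ωB97X-D/def2-TZVP and 23.1 kcal/mol at ωB97M-V/def2-TZVP. Read as shifts from the level of the geometries, in electronic energy in the gas phase, the change from B3LYP-D3(BJ)/def2-SVP to B3LYP-D3(BJ)/def2-TZVP//B3LYP-D3(BJ)/def2-SVP raises the barrier, counted from the separated molecules, by 2.6 kcal/mol. On the same footing, in electronic energy in the gas phase, the change from B3LYP-D3(BJ)/def2-SVP to M06-2X/def2-TZVP//B3LYP-D3(BJ)/def2-SVP raises the barrier, counted from the separated molecules, by 5.9 kcal/mol. Likewise, in electronic energy in the gas phase, the change from B3LYP-D3(BJ)/def2-SVP to ωB97X-D/def2-TZVP//B3LYP-D3(BJ)/def2-SVP raises the barrier, counted from the separated molecules, by 7.6 kcal/mol.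

That leaves the solvent. Going from the gas phase to a conductor-like polarizable continuum model of acetonitrile at B3LYP-D3(BJ)/def2-SVP, in electronic energy, moves the barrier, counted from the separated molecules, by 0.3 kcal/mol, which counts as about the same, and going from the gas phase to the SMD (solvation model based on density) continuum model of acetonitrile at B3LYP-D3(BJ)/def2-SVP, in electronic energy, moves the barrier, counted from the separated molecules, by 0.2 kcal/mol, which counts as about the same. In the same way, going from the gas phase to a conductor-like polarizable continuum model of toluene at B3LYP-D3(BJ)/def2-SVP, in electronic energy, moves the barrier, counted from the separated molecules, by 0.2 kcal/mol, which counts as about the same, and going from the gas phase to the SMD (solvation model based on density) continuum model of toluene at B3LYP-D3(BJ)/def2-SVP, in electronic energy, moves the barrier, counted from the separated molecules, by 0.3 kcal/mol, which counts as about the same.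

The step closes with a reaction energy of -42.9 kcal/mol in electronic energy between the minima at the two ends of the path at B3LYP-D3(BJ)/def2-SVP in the gas phase. It also shows a reaction energy of -48.1 kcal/mol in electronic energy between the minima at the two ends of the path at ωB97M-V/def2-TZVP//B3LYP-D3(BJ)/def2-SVP in the gas phase.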